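`[Pd+:2]<-1<-2([c:3]3nc4c(-c5ccccc5)nn(C)c(=O)n4c3Br)(<-[P:6](CC[P:4]1(C)C)(C)C)<-[CH2:1]=[CH:5]2C#N`

Bonds form and break around Pd2 in this step: `[Pd+:2]<-1<-2([c:3]3nc4c(-c5ccccc5)nn(C)c(=O)n4c3Br)(<-[P:6](CC[P:4]1(C)C)(C)C)<-[CH2:1]=[CH:5]2C#N>>[Pd+:2]<-12<-3(<-[c]4(Br)[c:3]1([CH2:1][C@H:5]2C#N)nc1n4c(=O)n(nc1-c1ccccc1)C)<-[P:6](C)(C)CC[P:4]3(C)C`. As drawn, C3-C1 forms, Pd2-C1 breaks and Pd2-C3 loosens. What happens here is the shift of an aryl carbon from cationic palladium to a bound alkene. Around Pd2 stand C3 of a fused heteroaromatic ring system, the alkene C1-C5 with its nitrile on C5, and the phosphorus atoms P4 and P6. The ring system carries bromine on the carbon next to C3, along with a phenyl group, a methyl group on nitrogen and a ring carbonyl. At the start Pd2 carries bis(dimethylphosphino)ethane, and the complex is a cation with one charge, treated without a counterion. In the end drawing, C1 is a methylene carbon bonded to C3 and C5, and C5 holds the nitrile and one hydrogen. OrbMol v2 (a neural network potential) gave the energies and geometries. Which groups stand across the metal from each other? At the start C3 stands across Pd2 from P6, at the end C5 from P4; rearranged forms were not computed. How does the alkene lie at the start? The alkene starts in the plane of the other ligands, so no turn from an upright form is in the barrier. Where does the ring that moved come to rest? The ring that moved stays on Pd2 at the end, side-on through C3 and its neighbour. How far has the new bond come at the transition state? C3-C1 measures 2.00 Å at the saddle point, against 2.66 Å before the step and 1.49 Å after the step. What do the bonds to the metal do meanwhile? Pd2-C3 runs from 2.05 Å before the step to 2.10 Å at the transition state, and Pd2-C1 runs from 2.34 Å through 2.37 Å at the saddle point to 2.80 Å. What happens to the alkene as C1 leaves the metal? Before the step C5-C1 is 1.36 Å, at the saddle point 1.43 Å, after the step 1.53 Å, and Pd2-C5 goes from 2.15 Å at the saddle point to 2.10 Å after the step. How does the angle between the carbons on the metal respond? Before the step the angle C3-Pd2-C5 is 108°, at the saddle point 89°. OrbMol v2 aims to copy ωB97M-V/def2-TZVPD, and a small network trained at this level on like steps corrected its electronic energies. Does the metal hold its phosphorus atoms evenly along the path? Pd2-P6 passes from 2.36 Å before the step to 2.28 Å at the saddle point and to 2.24 Å after the step, and Pd2-P4 passes from 2.26 Å before the step to 2.28 Å at the transition state and to 2.36 Å after the step. What does the passage cost in energy, and where does it end? The measure is gas-phase electronic energy, from the starting minimum. The path passes through a saddle point 9.6 kcal/mol above the start. The path started from a single starting conformer. The step ends 19.3 kcal/mol below its start.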